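`c1coc([CH:7]=[CH2:5])c1.C[C:4](=[O:8])[O:2][OH:6]`

I start with the bonds. C5-O6 forms. C7-O6 forms. H6-O8 forms. O6-H6 breaks. O6-O2 breaks. That is three bonds made and two bonds cut, all in the same step.

Now the molecules. The alkene partner is `c1coc([CH:7]=[CH2:5])c1`, a furan ring carrying a vinyl group, with C7 next to the ring and C5 as the methylene end. The oxidant is `C[C:4](=[O:8])[O:2][OH:6]`. In it O6 is the outer oxygen, bonded to O2 and to H6. O8 is the carbonyl oxygen on C4.

I follow O6. It leaves the peracid and bridges the two vinyl carbons. C5-C7 drops to a single bond, so a three-membered ring of C5, C7 and O6 closes in `c1coc([C@@H:7]2[CH2:5][O:6]2)c1`. I follow H6. It ends on O8. In the drawn acid, O2-C4 rises to a double bond, and C4-O8 drops to a single bond. What remains of the oxidant is `C[C:4]([OH:8])=[O:2]`.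

The step is clear to me. Now I need energies, and a convention for them. For everything below, the level is B3LYP-D3(BJ)/def2-SVP in the gas phase and the energies are given in electronic energy, unless something else is named; a barrier is counted from the separated molecules. The other levels are single points on the structures optimised there.

My questions. How high is the barrier at the geometry's own level? What does each of the other levels give for this saddle point? How much energy separates the two sides?

Barriers come next. With the saddle point and the minima on both sides kept as optimised at B3LYP-D3(BJ)/def2-SVP, the barrier in electronic energy above the separated molecules in the gas phase comes to 11.4 kcal/mol at B3LYP-D3(BJ)/def2-SVP, 9.3 kcal/mol at B3LYP-D3(BJ)/6-31G(d), 24.9 kcal/mol at M06-2X/6-31G(d), 27.2 kcal/mol at M06-2X/def2-TZVP and 23.3 kcal/mol at ωB97X-D/def2-TZVP.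

Then the reaction energies. At the geometry's own level the calculation finds a -42.2 kcal/mol reaction energy in electronic energy between the separate, relaxed molecules of the two sides at B3LYP-D3(BJ)/def2-SVP in the gas phase. The single point next in line has a -41.0 kcal/mol reaction energy in electronic energy between the separate, relaxed molecules of the two sides at B3LYP-D3(BJ)/6-31G(d)//B3LYP-D3(BJ)/def2-SVP in the gas phase. I move on and read a -49.1 kcal/mol reaction energy in electronic energy between the separate, relaxed molecules of the two sides at M06-2X/6-31G(d)//B3LYP-D3(BJ)/def2-SVP in the gas phase. After that comes a -48.5 kcal/mol reaction energy in electronic energy between the separate, relaxed molecules of the two sides at M06-2X/def2-TZVP//B3LYP-D3(BJ)/def2-SVP in the gas phase. The list closes with a -46.3 kcal/mol reaction energy in electronic energy between the separate, relaxed molecules of the two sides at ωB97X-D/def2-TZVP//B3LYP-D3(BJ)/def2-SVP in the gas phase.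

Now the shifts in the barrier, same order of levels. Set against B3LYP-D3(BJ)/def2-SVP, B3LYP-D3(BJ)/6-31G(d)//B3LYP-D3(BJ)/def2-SVP lowers the barrier, counted from the separated molecules, by 2.1 kcal/mol, both in electronic energy in the gas phase. Set against B3LYP-D3(BJ)/def2-SVP, M06-2X/6-31G(d)//B3LYP-D3(BJ)/def2-SVP raises the barrier, counted from the separated molecules, by 13.6 kcal/mol, both in electronic energy in the gas phase. Set against B3LYP-D3(BJ)/def2-SVP, M06-2X/def2-TZVP//B3LYP-D3(BJ)/def2-SVP raises the barrier, counted from the separated molecules, by 15.9 kcal/mol, both in electronic energy in the gas phase. Set against B3LYP-D3(BJ)/def2-SVP, ωB97X-D/def2-TZVP//B3LYP-D3(BJ)/def2-SVP raises the barrier, counted from the separated molecules, by 11.9 kcal/mol, both in electronic energy in the gas phase.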